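Let us begin with what the forecaster could see: the structures, the two bonds that change and the question put. It could see no number of the calculation. We write the reaction across the board: `[C@@H](CO)(CN1c2c(C(=O)C1=O)cc(F)cc2)[N:1](CCC[CH2:5][Br:7])CCNc1c2c(ncc1)cc(Cl)cc2>>C1(=O)N(c2c(C1=O)cc(F)cc2)C[C@@H](CO)[N+:1]1(CCNc2c3c(ncc2)cc(Cl)cc3)[CH2:5]CCC1.[Br-:7]`. The step is a ring closure in which an amine displaces bromide from its own chain.

In the reactant, N1 carries a chain of four carbons, and the terminal carbon of that chain, C5, bears Br7. N1-C5 forms and C5-Br7 breaks. The product holds a five-membered ring with a positively charged nitrogen, and bromide appears as a separate anion.

Now we follow the forecaster's reasoning. The forecaster reasoned that two neutral ends would become a cation and an anion. The forecaster argued that only the molecule itself could steady the growing ion pair. To the forecaster, this was the main source of the barrier. The forecaster judged bromide a good leaving group and the amine a fairly strong nucleophile. Both should help. The short chain should keep nitrogen, carbon and bromine from perfect collinearity, which would cost a little. The substituents on the nitrogen would add a further penalty. The forecaster expected the hydroxyl group and the hydrogen of the secondary amine to fold toward the departing bromide and lower the barrier appreciably. The forecaster pictured a late and strongly polar transition state with C5-Br7 well stretched and N1-C5 fairly advanced. The forecaster concluded with one figure for the barrier and one length for each of these two bonds.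

Now we turn to the calculation. Both geometries and energies come from a neural network potential named OrbMol v2. Barriers start from the path's first minimum, as gas-phase electronic energy, save where noted.

How high is the climb? The calculation finds a barrier of 35.2 kcal/mol. The blind guess of 23.0 kcal/mol for the barrier lies 12.2 kcal/mol under the calculated value. The path was traced from a single starting conformer.

The other energy for the board is a 6.7 kcal/mol reaction energy, between the minima at either end, the products lying together as an ion pair.

Next we look at the two changing bonds. GFN2-xTB yielded the Wiberg bond orders. On this scale we have an N1-C5 bond order of 0.38 at the saddle and a C5-Br7 bond order of 0.50.

Then come the distances. For the bond that breaks, the computation shows C5-Br7 at 1.95 Å in the path's first minimum and a C5-Br7 distance of 2.54 Å in the transition state. The forecast of 2.60 Å for C5-Br7 is 0.06 Å longer than the calculated value.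

For the bond that forms, the optimised structures have N1-C5 of length 1.54 Å at the product end and an N1-C5 distance of 1.97 Å at the saddle. The guess of 2.05 Å for N1-C5 is 0.08 Å longer than the calculated value. The potential imitates ωB97M-V with def2-TZVPD. The uphill reaction energy belongs to the gas phase. A polar solvent stabilises the ammonium and bromide ions, and there such a ring closure runs downhill.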